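`CC[S@@:1](=[O:3])[S:6][CH3:7]`

Five atoms make up the ring in which the bonds change at the saddle point: S1, O3, H7, C7 and S6. The step is drawn as `CC[S@@:1](=[O:3])[S:6][CH3:7]>>CC[S:1][OH:3].[S:6]=[CH2:7]`. On the left, S1 carries an ethyl group, a double bond to O3 and a single bond to S6, while S6 carries the methyl carbon C7, and H7 is one of the hydrogens on C7. On the right, the former H7 stands on O3, S1 has parted from S6, and S6 and C7 are joined by a double bond. H7-O3 forms, while H7-C7 and S6-S1 break. S1-O3 drops to a single bond, and C7-S6 rises to a double bond. The step drawn here, read from left to right, is a syn elimination of a thiosulfinate over five centres, giving a thiocarbonyl compound and a sulfenic acid.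

The saddle point and the minima on both sides were optimised at B3LYP-D3(BJ)/def2-SVP, and every other level in this discussion is a single point on those geometries. How high does that level place the saddle point? And what does each other level do to that height, in which direction and by how much? Barriers are counted from the reactant at its lowest located minimum; unless something else is named they are given in electronic energy, in the gas phase, at B3LYP-D3(BJ)/def2-SVP.

Four other levels stand beside the geometry's own, and their shifts come ahead of the barriers themselves. For the first of the four, set against B3LYP-D3(BJ)/def2-SVP, M06-2X/6-311+G(d,p)//B3LYP-D3(BJ)/def2-SVP raises the barrier, counted from the reactant at its lowest located minimum, by 3.2 kcal/mol, both in electronic energy in the gas phase. Moving to the next name, set against B3LYP-D3(BJ)/def2-SVP, PBE0-D3(BJ)/def2-TZVP//B3LYP-D3(BJ)/def2-SVP raises the barrier, counted from the reactant at its lowest located minimum, by 8.2 kcal/mol, both in electronic energy in the gas phase. The third case reads in the same form: set against B3LYP-D3(BJ)/def2-SVP, ωB97M-V/def2-TZVP//B3LYP-D3(BJ)/def2-SVP raises the barrier, counted from the reactant at its lowest located minimum, by 10.6 kcal/mol, both in electronic energy in the gas phase. For the last of the four, set against B3LYP-D3(BJ)/def2-SVP, ωB97X-D/def2-TZVP//B3LYP-D3(BJ)/def2-SVP raises the barrier, counted from the reactant at its lowest located minimum, by 11.3 kcal/mol, both in electronic energy in the gas phase.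

What, then, are the barriers themselves, taken in the same order? In the calculation, keeping the structures of the saddle point and of the minima on both sides as B3LYP-D3(BJ)/def2-SVP gave them, the barrier in electronic energy above the reactant at its lowest located minimum in the gas phase is 17.5 kcal/mol at B3LYP-D3(BJ)/def2-SVP, 20.7 kcal/mol at M06-2X/6-311+G(d,p), 25.7 kcal/mol at PBE0-D3(BJ)/def2-TZVP, 28.1 kcal/mol at ωB97M-V/def2-TZVP and 28.8 kcal/mol at ωB97X-D/def2-TZVP.

The other end of the step remains. One molecule, `CC[S@@](=O)SC`, stands on the left, and two separate molecules, `CCSO` and `C=S`, stand on the right. What energy lies between these two sides at each level? Read from left to right, the step has a reaction energy in electronic energy between the separate, relaxed molecules of the two sides at B3LYP-D3(BJ)/def2-SVP in the gas phase that comes to 22.3 kcal/mol. Next stands a reaction energy in electronic energy between the separate, relaxed molecules of the two sides at M06-2X/6-311+G(d,p)//B3LYP-D3(BJ)/def2-SVP in the gas phase that comes to 15.9 kcal/mol. Then comes a reaction energy in electronic energy between the separate, relaxed molecules of the two sides at PBE0-D3(BJ)/def2-TZVP//B3LYP-D3(BJ)/def2-SVP in the gas phase that comes to 33.0 kcal/mol. The remaining two entries are a reaction energy in electronic energy between the separate, relaxed molecules of the two sides at ωB97M-V/def2-TZVP//B3LYP-D3(BJ)/def2-SVP in the gas phase that comes to 25.8 kcal/mol, and a reaction energy in electronic energy between the separate, relaxed molecules of the two sides at ωB97X-D/def2-TZVP//B3LYP-D3(BJ)/def2-SVP in the gas phase that comes to 27.1 kcal/mol.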